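How high is the barrier in the molecule drawn here? The drawing comes first: `[CH2:1]1[CH2:4][CH:6]([CH2:5][CH2:3][N:8]1[C@H]([OH:9])CO/N=C1/c2cc(OC3CCCC3)c(cc2CC1)OC)[OH:7]`. Its moving part is the ring of N8, C1, C4, C6, C5 and C3, in which N8 is bonded to C1 and C3 and C6 sits directly across from N8. What happens here is a piperidine ring moving out of its chair. C6 carries the hydroxyl O7-H7, and N8 carries a carbon bearing the hydroxyl O9 and the oxime ether chain, which leads to an indane frame with a methoxy group and a cyclopentyloxy group on its benzene ring. O7 on C6 is equatorial in the starting chair. Both energies and geometries rest on the neural network potential OrbMol v2.

The forecaster began from the nitrogen at N8 and the hydroxyl on C6 directly across from it, and reasoned that leaving the chair meant passing through a half-chair-like geometry with several ring torsions eclipsed. It took the usual cost for a saturated ring of this kind and trimmed it a little for the shorter bonds and easy inversion of nitrogen. The substituent on N8 was judged to stay pseudo-equatorial and add only modest strain, while donation from the nitrogen lone pair into the neighbouring carbon-oxygen bond, along with any weak contact between O9 and N8, was taken to be present at both ends and to largely cancel. The main effect on the end state was placed in the boat-like form, where C6 and N8 came together across the ring and O7 could turn inward, letting H7 reach the lone pair on N8. That transannular hydrogen bond, impossible in the equatorial chair, was thought bent and only moderately strong, yet enough to pull the end state below the usual cost. The barrier, the forecaster reasoned, gained little from it, as the bond formed only late.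

The calculation then traced the path. The two minima are a chair and a boat-like form. The ring's puckering amplitude goes from 0.54 Å in the chair to 0.53 Å at the saddle point and to 0.72 Å in the boat-like form. In the chair the angle sum at N8 is about 345°, at the saddle point 345°, in the boat-like form about 345°. The potential imitates ωB97M-V in def2-TZVPD. The contact H7···O9 is 4.1 Å in the chair, 2.0 Å at the transition state and 1.9 Å in the boat-like form. H7 thus forms a hydrogen bond to O9, where the forecaster had expected N8, and does so earlier than forecast. Numbers mean gas-phase electronic energy, measured from the first minimum. The calculation yields a 7.4 kcal/mol barrier. The barrier belongs to a single starting conformer. The second minimum sits 2.0 kcal/mol above the first. The boat-like form then faces 5.4 kcal/mol for the reverse step. The guess for the barrier, 9.8 kcal/mol, turned out 2.4 kcal/mol too high. The forecast of 4.2 kcal/mol for the end minus the start came out 2.2 kcal/mol too high. The step stops before the inverted chair, which was not calculated.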